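`COC(=O)[C:2](/[CH:9]=[CH:5]/C(=O)N(C)C)=[N+:6]=[N-:7]`

The ester group sits on C2, next to the diazo nitrogens N6 and N7, and the dimethylamide group sits on C5, at the other end of the alkene, with C9 between them bearing one hydrogen: `COC(=O)[C:2](/[CH:9]=[CH:5]/C(=O)N(C)C)=[N+:6]=[N-:7]>>COC(=O)[C:2]1=[CH:9][C@H:5](C(=O)N(C)C)[N:7]=[N:6]1`.

As drawn, from left to right, this step is a 1,5-electrocyclisation of a vinyldiazo compound to a 3H-pyrazole.

Which bonds have to change? C5-N7 is the one bond that forms. As drawn, C9-C2 rises to a double bond, and C5-C9 and C2-N6 drop to single bonds. The drawn product has a five-membered ring holding two nitrogens.

What should the closure cost, judged from the structures alone? The forecaster reasoned that the ester group would conjugate with the diazo carbon and hold the reactant low. It thought the dimethylamide group would draw electron density from C5 and help N7 bond to it, a mistaken premise, since the amide makes the far carbon, C9, the electrophilic end of the alkene. The forecaster reasoned that the chain would have to coil to bring N7 over C5. It argued that this coiling and a partial loss of conjugation would make up the barrier. A closure within one molecule should pay a small entropy penalty. The forecaster pictured a still long C5-N7 at the transition state.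

What does the saddle point look like? The optimised structure has C5-N7 measuring 2.16 Å at the transition state, beside C5-N7 measuring 1.49 Å at the product end of the path. For that distance, the blind forecast of 2.10 Å for C5-N7 at the transition state is 0.06 Å shorter than the calculated value and counts as a hit.

How far have the bonds moved by then? By bond order is meant the Wiberg bond order in the IAO basis, by charge the IAO charge, at B3LYP-D3(BJ)/def2-SVP. In these terms, C5-N7 has made 41% of its change in bond order at the transition state. The saddle point shows C5-N7 with a bond order of 0.44, C9-C2 with a bond order of 1.45 and C5-C9 with a bond order of 1.35. In the diazo unit it has N6-N7 with a bond order of 2.14. The transition state is central, and along the path the bonds change in one stage.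

How high is the climb? What follows is free energy (harmonic, 1 M) at ωB97M-V/def2-TZVP on geometries from B3LYP-D3(BJ)/def2-SVP in the gas phase wherever nothing else is named, with each barrier counted from the minimum at the reactant end of the path. The calculation gives a barrier in free energy (harmonic, 1 M) above the minimum at the reactant end of the path at ωB97M-V/def2-TZVP//B3LYP-D3(BJ)/def2-SVP in the gas phase that comes to 27.8 kcal/mol. The blind forecast of 21.0 kcal/mol for the barrier in free energy (harmonic, 1 M) above the minimum at the reactant end of the path at ωB97M-V/def2-TZVP//B3LYP-D3(BJ)/def2-SVP in the gas phase lies 6.8 kcal/mol under the calculated value.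

Where does the step end? It closes with a -0.5 kcal/mol reaction energy in free energy (harmonic, 1 M) between the minima at the two ends of the path at ωB97M-V/def2-TZVP//B3LYP-D3(BJ)/def2-SVP in the gas phase.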